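The forecaster thought the furan a reluctant partner in this reaction: `Clc1cncc(Cl)c1NNC(/[CH:3]=[CH:7]/c1ccccc1)=O.[cH:4]1o[cH:9][cH:1][cH:5]1>>[C@@H:4]12[CH:5]=[CH:1][C@H:9]([C@H:7]([C@@H:3]2C(=O)NNc2c(cncc2Cl)Cl)c2ccccc2)O1`. The forecaster saw the structures, the changing bonds, the method and what was asked, but no number. As drawn, C3 carries the carbonyl group and C7 carries the phenyl ring, while C9 and C4 are the furan carbons next to its oxygen. C7-C9 and C3-C4 form, C3-C7 drops to a single bond, and the product has an oxygen bridge between C9 and C4.

The forecaster reasoned that the furan would give up the special stability of its ring on reaction. It judged the alkene only modestly activated, since an amide-type carbonyl should be a weaker acceptor than a ketone or ester. The forecaster reasoned that the hydrazide nitrogen would donate into that carbonyl, and that the dichloropyridyl ring would slightly offset this donation. The phenyl group on C7 was thought to add further cost, through lost conjugation and through hindrance at that carbon. All of these costs should go into the barrier. The forecaster expected attraction between the partners, and contact of the large substituents with the furan ring, to give some of that cost back.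

For the geometry, the forecaster reasoned that electrons would flow from the furan into the alkene. The carbonyl group should make C7 the electrophilic end, with negative charge building up on C3. The forecaster concluded that C7-C9 should be shorter and more advanced than C3-C4. The phenyl group was thought to temper that unevenness, so the forecaster expected a moderate difference between the two. It pictured a fairly late transition state for a reluctant diene.

Read left to right, the step is a Diels-Alder reaction.

The origin of energies and structures is a neural network potential named OrbMol v2. The potential imitates ωB97M-V with def2-TZVPD. A small network trained on similar steps at the potential's target DFT level corrected geometries and energies alike.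

Gas-phase electronic energy is meant, counted from the separated molecules.

How high is the step? The calculation shows a barrier that comes to 19.3 kcal/mol. The blind forecast of 21.0 kcal/mol for the barrier turned out 1.7 kcal/mol too high. Comparing the two sides of the drawn equation, the numbers show a reaction energy of -11.1 kcal/mol between the separated, relaxed molecules of both sides. The barrier rests on one starting conformer.

Now the bonds. GFN2-xTB yielded both the charges and the Wiberg bond orders. The saddle point has a C7-C9 bond order of 0.41 at the saddle point and a C3-C4 bond order of 0.34. For the alkene bond it shows a C3-C7 bond order of 1.37. Around the furan ring there is a C9-C1 bond order of 1.29, a C1-C5 bond order of 1.56 and a C5-C4 bond order of 1.31.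

For the finished bonds there is C7-C9 at 1.57 Å in the path's last minimum and C3-C4 at 1.56 Å at the path's product end. Now the forming bonds themselves, beginning at the phenyl carbon. The optimised structure has a C7-C9 separation of 2.03 Å in the transition structure. The guess of 2.08 Å for C7-C9 was 0.05 Å too long. On the carbonyl side stands C3-C4 at 2.16 Å at the saddle. The guess of 2.28 Å for C3-C4 lay 0.12 Å too long. The carbonyl group on the alkene lies under the diene (endo), and the other approach is not told here.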